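In `CCO[C:2]([S:4][CH2:9][CH:5]=[CH2:7])=[CH2:1]` the carbon C2 carries three things: an ethoxy group, the sulfur S4 and the terminal methylene C1. S4 is tied through the methylene C9 to a vinyl unit made of C5 and C7. The product `CCO[C:2](=[S:4])[CH2:1][CH2:7][CH:5]=[CH2:9]` keeps the ethoxy group on C2.

Which bonds must change? C1-C7 forms and S4-C9 breaks. C1-C2 drops to a single bond, and C2-S4 rises to a double bond. In the allyl part C5-C7 drops to a single bond, and C9-C5 rises to a double bond. The reacting atoms make a ring of six atoms at the transition state, in a chair shape.

How high should the climb be? The forecaster reasoned that oxygen and sulfur on C2 would push electron density toward C1 and make it a good partner for C7. It thought that a carbon-sulfur bond would cost less to break than the carbon-oxygen bond of the oxygen analogue. The barrier was therefore expected to lie below that of the oxygen case.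

What should the step release? The forecaster argued that a weak thiocarbonyl pi bond would limit the driving force. It reasoned that donation from the ethoxy group and the strong new carbon-carbon single bond would still tip the balance toward the product.

An energy needs a convention: barriers are counted from the reactant at its lowest located minimum; unless something else is named they are given in electronic energy, in the gas phase, at ωB97M-V/def2-TZVP//B3LYP-D3(BJ)/def2-SVP. For this saddle point the calculation finds a 24.4 kcal/mol barrier in electronic energy above the reactant at its lowest located minimum at ωB97M-V/def2-TZVP//B3LYP-D3(BJ)/def2-SVP in the gas phase. The blind forecast of 24.0 kcal/mol for the barrier in electronic energy above the reactant at its lowest located minimum at ωB97M-V/def2-TZVP//B3LYP-D3(BJ)/def2-SVP in the gas phase was 0.4 kcal/mol too low, which counts as a hit.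

What does the kind of energy do to this figure? Zero-point energy is the vibrational energy that a molecule keeps even in its lowest vibrational state. With that term included, going from electronic energy to electronic energy with zero-point energy at B3LYP-D3(BJ)/def2-SVP in the gas phase moves the barrier, counted from the reactant at its lowest located minimum, by 0.2 kcal/mol, which counts as about the same. As for the enthalpy, going from electronic energy to enthalpy at B3LYP-D3(BJ)/def2-SVP in the gas phase moves the barrier, counted from the reactant at its lowest located minimum, by 0.8 kcal/mol, which counts as about the same. The harmonic treatment yields a 25.4 kcal/mol barrier in free energy (harmonic, 1 atm) above the reactant at its lowest located minimum at ωB97M-V/def2-TZVP//B3LYP-D3(BJ)/def2-SVP in the gas phase. With the low modes handled after Grimme and the other standard state, the result is a 25.1 kcal/mol barrier in free energy (low modes after Grimme, 1 M) above the reactant at its lowest located minimum at ωB97M-V/def2-TZVP//B3LYP-D3(BJ)/def2-SVP in the gas phase.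

From where is the count taken? The path itself ends in a minimum of its own on the reactant side, and from there the computed value is a 22.1 kcal/mol barrier in electronic energy above the minimum at the reactant end of the path at ωB97M-V/def2-TZVP//B3LYP-D3(BJ)/def2-SVP in the gas phase.

On the energy balance of the two sides, the blind forecast of -12.0 kcal/mol for the reaction energy in electronic energy between the separate, relaxed molecules of the two sides at ωB97M-V/def2-TZVP//B3LYP-D3(BJ)/def2-SVP in the gas phase was 4.1 kcal/mol too high.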